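`O=[C:4]=[C:8](F)F.[CH:3]#[CH:1]`

Two fluorine atoms sit on C8 of `O=[C:4]=[C:8](F)F`, next to C4, which carries the oxygen; C1 and C3 of `[CH:3]#[CH:1]` each carry one hydrogen. Drawn as one step, the reaction is `O=[C:4]=[C:8](F)F.[CH:3]#[CH:1]>>O=[C:4]1[C:8](F)(F)[CH:1]=[CH:3]1`. As drawn, from left to right, this step is a [2+2] cycloaddition of a ketene with an alkyne to a cyclobutenone. Two bonds form: C8-C1 and C4-C3. The drawn double bond C8-C4 drops to a single bond, and the drawn triple bond C3-C1 becomes a double bond. The product as drawn holds a four-membered ring. In it the oxygen stays on C4, both fluorines stay on C8, and a double bond joins C1 and C3.

From these structures the forecaster reasoned that the oxygen would draw density away from C4 and leave it with positive character. The two fluorines on C8 should make the ketene more electrophilic, and the forecaster inferred that the alkyne would attack C4. The C4-C3 bond should then run ahead of C8-C1. The forecaster pictured closure at C8-C1 coming only once the ketene framework had twisted, and it expected a path in two stages. The forecaster judged the alkyne a poor nucleophile with a rigid triple bond, and it thought the fluorines would help by lowering the ketene's accepting orbital; it reasoned from both to an estimate of the barrier. The transition state was expected to sit around the middle of the path, and the forecaster judged it central.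

Energies are given in electronic energy at B3LYP-D3(BJ)/def2-SVP in the gas phase, unless something else is named, and a barrier is counted from the complex of the two partners. Throughout, bond orders are Wiberg bond orders in the IAO basis. The atoms to watch are C8, C1, C4 and C3. 1% into the stretch of the path in which the bonds change, the electronic energy at B3LYP-D3(BJ)/def2-SVP in the gas phase stands at 5.6 kcal/mol above the complex of the two partners; C8-C1 is 2.92 Å long (bond order 0.02), C4-C3 is 2.42 Å long (0.09).

Where on this stretch does the transition state lie? The transition state comes at 19% of the stretch of the path in which the bonds change. The blind forecast that the transition state would be central does not hold: the two forming bonds have made 23% of their change in bond order at the transition state, on average: by that measure (under 40% early, over 60% late) it is early; where it lies on the way, in per cent of the stretch, is another measure.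

How high is the climb? The calculation arrives at a barrier in electronic energy above the complex of the two partners at ωB97M-V/def2-TZVP//B3LYP-D3(BJ)/def2-SVP in the gas phase that comes to 13.3 kcal/mol, beside a barrier in electronic energy above the complex of the two partners at B3LYP-D3(BJ)/def2-SVP in the gas phase that comes to 9.8 kcal/mol. The blind forecast of 28.0 kcal/mol for the barrier in electronic energy above the complex of the two partners at B3LYP-D3(BJ)/def2-SVP in the gas phase was 18.2 kcal/mol too high.

Do C4-C3 and C8-C1 change together or one after the other? The blind forecast that C4-C3 would change before C8-C1 along the path holds: along the path C4-C3 changes before C8-C1. C4-C3 is further along than C8-C1 at the transition state. C4-C3 reaches half of its change at 24% of the stretch of the path in which the bonds change, and C8-C1 reaches half of its change at 59% of that stretch. The blind forecast that the path would run in two stages does not hold: the path has a single stage.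

C8-C1 and C4-C3 are again the bonds to read. 98% into the stretch of the path in which the bonds change, the electronic energy at B3LYP-D3(BJ)/def2-SVP in the gas phase stands at 40.1 kcal/mol below the complex of the two partners; C8-C1 is 1.67 Å long (bond order 0.89), C4-C3 is 1.50 Å long (0.98). At 98% of that stretch the path is not yet at its end: the energy there lies 28.9 kcal/mol above the minimum at the product end of the path. The step has a reaction energy in electronic energy between the minima at the two ends of the path at B3LYP-D3(BJ)/def2-SVP in the gas phase that comes to -69.0 kcal/mol.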